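`[cH:6]1[cH:7][n:2][n:11][cH:9][n:8]1.CC(C)(C)[CH:3]=[CH2:1]`

Two bonds have to be made here: C7-C1 forms and C9-C3 forms. Nothing drawn breaks outright; the remaining changes are changes of bond order. C1-C3 drops to a single bond. Inside the six-membered ring of `[cH:6]1[cH:7][n:2][n:11][cH:9][n:8]1`, C7-N2 drops to a single bond, N11-C9 drops to a single bond, C6-C7 drops to a single bond and C9-N8 drops to a single bond, while N2-N11 rises to a double bond and C6-N8 rises to a double bond. C7 and C9 stand across the ring from each other, so the two alkene carbons of `[CH2:1]=[CH:3]C(C)(C)C` end up as a bridge between them. The tert-butyl group stays on C3, which is bonded to C9 in the product `CC(C)(C)[C@@H]1C[C@@H]2C=N[C@H]1N=N2`.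

The step drawn here, read from left to right, is a Diels-Alder reaction of an azine with an alkene.

Anyone planning this reaction has two questions. How high is the climb to the saddle point, and how much does that figure depend on the level used? What does the whole step give back?

The saddle point and the minima on both sides were optimised at B3LYP-D3(BJ)/def2-SVP, and every other level here is a single point on those optimised structures. Barriers are counted from the separated molecules; unless something else is named they are given in electronic energy, in the gas phase, at B3LYP-D3(BJ)/def2-SVP. Starting with the level of the optimisation, the calculation gives a 17.2 kcal/mol barrier in electronic energy above the separated molecules at B3LYP-D3(BJ)/def2-SVP in the gas phase. For the whole step, from azine and alkene to the bridged product, the figure is a -15.5 kcal/mol reaction energy in electronic energy between the separate, relaxed molecules of the two sides at B3LYP-D3(BJ)/def2-SVP in the gas phase.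

Take next ωB97X-D/def2-SVP, whose name carries the same basis set as the optimisation. Its single point yields a 19.9 kcal/mol barrier in electronic energy above the separated molecules at ωB97X-D/def2-SVP//B3LYP-D3(BJ)/def2-SVP in the gas phase. The whole step comes out with a -21.4 kcal/mol reaction energy in electronic energy between the separate, relaxed molecules of the two sides at ωB97X-D/def2-SVP//B3LYP-D3(BJ)/def2-SVP in the gas phase. Set against B3LYP-D3(BJ)/def2-SVP, ωB97X-D/def2-SVP//B3LYP-D3(BJ)/def2-SVP raises the barrier, counted from the separated molecules, by 2.6 kcal/mol, both in electronic energy in the gas phase.

The remaining level differs from the optimisation level in both functional and basis set. Here the climb comes out as a 17.1 kcal/mol barrier in electronic energy above the separated molecules at M06-2X/6-31G(d)//B3LYP-D3(BJ)/def2-SVP in the gas phase. The whole step stands at a -21.7 kcal/mol reaction energy in electronic energy between the separate, relaxed molecules of the two sides at M06-2X/6-31G(d)//B3LYP-D3(BJ)/def2-SVP in the gas phase. Set against B3LYP-D3(BJ)/def2-SVP, M06-2X/6-31G(d)//B3LYP-D3(BJ)/def2-SVP moves the barrier, counted from the separated molecules, by 0.2 kcal/mol, which counts as about the same, both in electronic energy in the gas phase.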